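Study note, starting from the drawing `C[C@@H]1[C@@H](C(F)(F)F)[C@:1]2(C)[N:3]=[CH:8][C@H:6]1[N:7]=[N:9]2>>C[C@@H]1[C@@H](C(F)(F)F)[C:1](C)=[N:3][CH:8]=[CH:6]1.[N:7]#[N:9]`: C1 carries a methyl group, and C6 carries a hydrogen. As drawn, from left to right, this step is a retro-Diels-Alder loss of dinitrogen from the bicyclic adduct of an azine and an alkene. Next to C1 stands the ring carbon with the trifluoromethyl group, next to C6 stands the ring carbon with the methyl group, and these two ring carbons are bonded to each other. The left side is one molecule, `C[C@H]1[C@H:6]2[CH:8]=[N:3][C@:1](C)([N:9]=[N:7]2)[C@@H]1C(F)(F)F`, a bicycle with C1 and C6 as bridgeheads. Three bridges link them: N3 and C8, joined by a double bond; N9 and N7, joined by a double bond; and the two substituted ring carbons. The right side has two molecules. One is `C[C:1]1=[N:3][CH:8]=[CH:6][C@H](C)[C@H]1C(F)(F)F`, a six-membered ring with one nitrogen. The other is dinitrogen, `[N:7]#[N:9]`, made of N7 and N9. C1-N9 breaks and N7-C6 breaks, and no new bond joins atoms that were apart on the left. C1-N3 rises to a double bond, C6-C8 rises to a double bond, C8-N3 drops to a single bond, and N9-N7 rises to a triple bond. C1 and C6 are drawn as stereocentres on the left; on the right each is a ring carbon in a double bond. Electronic energies in the gas phase are used throughout; one set of geometries, optimised at B3LYP-D3(BJ)/def2-SVP, serves both levels; by reaction energy is meant the difference between the separate, relaxed molecules of the two sides. This step's reaction energy is -36.9 kcal/mol at M06-2X/def2-TZVP and -34.8 kcal/mol at ωB97M-V/def2-TZVP; the shift is +2.1 kcal/mol. For this class (538 counted steps), the shift has its median at +2.1 kcal/mol; +1.8 kcal/mol to +2.5 kcal/mol holds eight of ten; this step is among those counted and lies inside that span. For a further step in this class, the reaction energy at ωB97M-V/def2-TZVP is estimated as the one at M06-2X/def2-TZVP plus 2.1 kcal/mol, usually to within 0.4 kcal/mol (how far the span above reaches from its median); the margin is on the shift between the two levels alone, not on how accurate either level is. On this step -36.9 kcal/mol plus 2.1 kcal/mol gives -34.8 kcal/mol, which is the value computed at ωB97M-V/def2-TZVP to the tenth.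

How often such an estimate holds was counted on some computed cases of the class; for further cases it may hold less often.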